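`O=C1CC[N+:2](=[CH2:1])[N-:9]1.Clc1ccc(C[C:6]#[CH:7])cc1`

What has to be made and what broken here, going round C1, C6, C7 and N9? Look at the step as drawn: `O=C1CC[N+:2](=[CH2:1])[N-:9]1.Clc1ccc(C[C:6]#[CH:7])cc1>>O=C1CC[N:2]2[CH2:1][C:6](Cc3ccc(Cl)cc3)=[CH:7][N:9]12`. The step drawn here, read from left to right, is a 1,3-dipolar cycloaddition of an azomethine imine to an alkyne. Which bonds change, then? Two bonds form, C1-C6 and N9-C7, and no bond breaks. C1-N2 drops to a single bond, and C6-C7 drops to a double bond. Now, what are you holding at the start? One partner is a five-membered ring made of N2, N9, a carbonyl carbon and two methylene groups. N2 carries the formal positive charge and a double bond out of the ring to C1, a methylene carbon. N9 carries the formal negative charge and is bonded to N2 and to the carbonyl carbon. The other partner is a terminal alkyne. You will find one hydrogen on C7, and on C6 a benzyl group with a chlorine para on its benzene ring. And what do you get? A new five-membered ring of N2, C1, C6, C7 and N9, which shares the nitrogen-nitrogen bond with the old ring. C1 now links N2 to C6, C7 is bonded to N9, and the benzyl group stands on the ring at C6. Both nitrogens are formally neutral, and each is bonded to three atoms. Counted from the separated molecules: electronic energies, gas phase, geometries from B3LYP-D3(BJ)/def2-SVP throughout. This step's barrier is 14.5 kcal/mol at B3LYP/def2-SVP and 4.9 kcal/mol at B3LYP-D3(BJ)/def2-SVP: it moves by -9.6 kcal/mol. Computed alike, 392 steps of its class show a median move of -8.6 kcal/mol; between -10.1 kcal/mol and -7.3 kcal/mol fall eight of ten moves: this step lies inside that span. On a next step computed alike the B3LYP/def2-SVP barrier and the class's median together estimate the barrier that B3LYP-D3(BJ)/def2-SVP would give, allowance 1.5 kcal/mol: eight of ten or more of the counted steps lay inside. Taken as it is, this step's barrier at B3LYP/def2-SVP misses the one at B3LYP-D3(BJ)/def2-SVP by 9.6 kcal/mol; the median puts the sum at 5.9 kcal/mol, a distance of 1.0 kcal/mol: within the allowance. This step is one of the 392 steps counted.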